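Take the two molecules as drawn, `c1ccc([C:3]([CH:5]=[C:2]=[O:4])=[O:8])cc1` and `C[C:7]#[C:10]C`. On C3 you see a phenyl ring and a doubly bonded oxygen, O8. Next to C3 sits C5, which carries one hydrogen, and C5 is doubly bonded to C2, which in turn is doubly bonded to O4. The second molecule is simpler: C7 and C10 are joined by a triple bond, and each carries one methyl group. Now look at the whole step: `c1ccc([C:3]([CH:5]=[C:2]=[O:4])=[O:8])cc1.C[C:7]#[C:10]C>>C[c:7]1[o:8][c:3](-c2ccccc2)[cH:5][c:2](=[O:4])[c:10]1C`

What has to happen to these atoms? Two bonds form, O8-C7 and C2-C10, and O8, C3, C5, C2, C10 and C7 then make up a six-membered ring. Within that ring, C3-C5 rises to a double bond, while O8-C3 and C5-C2 each drop to a single bond and C7-C10 drops to a double bond. The phenyl ring stays on C3, and the methyl groups stay on C7 and C10.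

As drawn, from left to right, this step is a [4+2] cycloaddition of an alpha-oxoketene with an alkyne to a 4H-pyran-4-one.

The saddle point and the minima on both sides were optimised at B3LYP-D3(BJ)/def2-SVP, and every other level here is a single point on those structures. So you have two open questions. How high is this saddle point? And how far does that number differ from level to level?

One convention comes before any number: unless something else is named, an energy here is an electronic energy at B3LYP-D3(BJ)/def2-SVP in the gas phase, and a barrier is counted from the separated molecules. So what does the step cost? The calculation gives a barrier of 13.5 kcal/mol in electronic energy above the separated molecules at B3LYP-D3(BJ)/def2-SVP in the gas phase. Keep the structures and change the level: what comes out? A single point yields a barrier of 20.3 kcal/mol in electronic energy above the separated molecules at B3LYP/def2-SVP//B3LYP-D3(BJ)/def2-SVP in the gas phase. Change the level once more, and you meet a barrier of 18.5 kcal/mol in electronic energy above the separated molecules at ωB97X-D/def2-SVP//B3LYP-D3(BJ)/def2-SVP in the gas phase.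

Now turn to the two ends of the path. You start with a reaction energy in electronic energy between the separate, relaxed molecules of the two sides at B3LYP-D3(BJ)/def2-SVP in the gas phase that comes to -61.3 kcal/mol. Next stands a reaction energy in electronic energy between the separate, relaxed molecules of the two sides at B3LYP/def2-SVP//B3LYP-D3(BJ)/def2-SVP in the gas phase that comes to -53.7 kcal/mol. Then comes a reaction energy in electronic energy between the separate, relaxed molecules of the two sides at ωB97X-D/def2-SVP//B3LYP-D3(BJ)/def2-SVP in the gas phase that comes to -62.5 kcal/mol.

Back to the saddle point: how far do those barriers lie from the geometry's own level? Take the levels in the same order as before. Set against B3LYP-D3(BJ)/def2-SVP, B3LYP/def2-SVP//B3LYP-D3(BJ)/def2-SVP raises the barrier, counted from the separated molecules, by 6.8 kcal/mol, both in electronic energy in the gas phase. For the remaining level, set against B3LYP-D3(BJ)/def2-SVP, ωB97X-D/def2-SVP//B3LYP-D3(BJ)/def2-SVP raises the barrier, counted from the separated molecules, by 5.0 kcal/mol, both in electronic energy in the gas phase. Outside that comparison, ωB97M-V/def2-TZVP, which benchmarks usually find more accurate, gives this step a barrier of 21.0 kcal/mol and a reaction energy of -55.4 kcal/mol on the same geometries.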